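Which bonds have to be made, and which are lost, in this step: `[N-:8]=[N+:7]=[O:5].COC(=O)[C:2]1=[CH:3]C(=O)C=CC1=O>>COC(=O)[C@@:2]12C(=O)C=CC(=O)[C@@H:3]1[O:5][N:7]=[N:8]2`?

The step drawn here, read from left to right, is a 1,3-dipolar cycloaddition of nitrous oxide to an alkene.

Two bonds have to be made: O5-C3 and N8-C2. Each of them joins one end of a three-atom chain to one carbon of an alkene. The chain is nitrous oxide, with N7 in the middle, N8 at one end and O5 at the other. It is drawn with a double bond on each side of N7, a formal positive charge on N7 and a formal negative charge on N8. The alkene partner is a six-membered ring with two ketone carbonyl groups opposite each other and two carbon-carbon double bonds, of which C3-C2 is the one that reacts. C2 carries a methyl ester group and is bonded to one ring carbonyl carbon. C3 carries one hydrogen and is bonded to the other ring carbonyl carbon.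

Now the losses. C3-C2 drops to a single bond, and O5-N7 drops to a single bond; the atoms of each pair stay joined. The two molecules of the left side are one molecule on the right. In it C2, C3, O5, N7 and N8 make a new five-membered ring, which shares the C3-C2 bond with the six-membered ring. The two nitrogens of that ring are drawn with a double bond between them, and the product carries no formal charges. C2 now holds N8, C3, the ester carbon and a ring carbonyl carbon. C3 holds O5, C2, its hydrogen and the other ring carbonyl carbon. Both are drawn as defined stereocentres.

The comparison is of electronic energies in the gas phase; reaction energies are differences between the separate, relaxed molecules of the two sides; one set of geometries, optimised at B3LYP-D3(BJ)/def2-SVP, serves both levels.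

For this step the calculation gives a reaction energy of 5.4 kcal/mol at B3LYP-D3(BJ)/def2-SVP and of -0.5 kcal/mol at ωB97M-V/def2-TZVP, a shift of -5.9 kcal/mol; so the reaction energy changes sign with the level.

In this class, with 152 steps counted, the median shift is -5.0 kcal/mol and eight of ten fall between -6.2 kcal/mol and -3.9 kcal/mol; this step is among those counted and lies inside that span.

As to a further step of the class, the reaction energy at ωB97M-V/def2-TZVP is estimated as the one at B3LYP-D3(BJ)/def2-SVP less 5.0 kcal/mol, allowing 1.2 kcal/mol, that span's farthest reach from its median; the margin tells how well the one level can stand in for the other in this class, not how accurate either is.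

On this step: 5.4 kcal/mol less 5.0 kcal/mol gives 0.4 kcal/mol; at ωB97M-V/def2-TZVP the calculation gives -0.5 kcal/mol; the difference, 0.9 kcal/mol, is inside the margin.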